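`Br[C:6](=[CH2:8])[CH:4]=[O:2].C1C[CH:3]=[CH:1]O1>>Br[C:6]1=[CH:4][O:2][C@H:1]2OCC[C@H:3]2[CH2:8]1`

`CC[C:6](=[CH2:8])[CH:4]=[O:2].C1C[CH:3]=[CH:1]O1>>CC[C:6]1=[CH:4][O:2][C@H:1]2OCC[C@H:3]2[CH2:8]1`

The two reactions drawn here belong to one class: read from left to right, each is a hetero-Diels-Alder reaction of a heterodiene with an alkene.

The single change between the two structures is the group on C6: a bromine atom in the bromo member, an ethyl group in the ethyl member. The heterodiene of each member is an unsaturated aldehyde, the chain C8, C6, C4, O2, with a terminal methylene carbon at C8, a double bond from C8 to C6, and a second double bond from the aldehyde carbon C4 to its oxygen O2. The alkene in both members is dihydrofuran, a five-membered ring with one oxygen, whose double bond joins C3 and C1; C1 is the ring carbon bonded to that oxygen. In both members C8-C3 forms and O2-C1 forms, and no bond breaks outright. C8-C6 drops to a single bond, C4-O2 drops to a single bond, C3-C1 drops to a single bond, and C6-C4 rises to a double bond. The changed group stands on C6, which gets neither new bond, right next to C8, which gets one. The products are fused bicyclic compounds: a new six-membered ring of O2, C4, C6, C8, C3 and C1 shares the C3-C1 bond with the five-membered ring, C1 carries two oxygens, and the bromine atom or the ethyl group stays on the ring double bond at C6.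

A barrier means, for both members, the height above the separated molecules; every barrier below is computed at B3LYP-D3(BJ)/def2-SVP in the gas phase; two barriers that lie 1.0 kcal/mol or less apart count as too close to call; one set of geometries, from B3LYP-D3(BJ)/def2-SVP, serves both kinds of energy, and the harmonic frequencies come from there too; a free energy here means 298.15 K and an ideal gas at 1 atm for every molecule; from two separated molecules a barrier in free energy also counts the free motion that is lost when the two move as one at the saddle point, which the electronic energy leaves out.

In electronic energy the calculation gives 6.2 kcal/mol for the bromo member and 13.8 kcal/mol for the ethyl member; the gap is 7.6 kcal/mol, and the lower barrier is the bromo member's.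

In free energy the barrier is 21.8 kcal/mol for the bromo member and 28.6 kcal/mol for the ethyl member, a gap of 6.8 kcal/mol with the bromo member as the lower.

Going from electronic energy to free energy, the barrier of the bromo member moves by +15.6 kcal/mol, that of the ethyl member by +14.8 kcal/mol; the ethyl member's barrier less the bromo member's makes a gap of +7.6 kcal/mol before the change and of +6.8 kcal/mol after, a move of 0.8 kcal/mol.

Over 110 counted pairs, made of 138 reactions of this class, a barrier's move has a median size of 14.5 kcal/mol, a gap's move one of 0.2 kcal/mol, and eight of ten gaps move by no more than 0.4 kcal/mol; 65 of the pairs have a gap that is called in electronic energy: in free energy the order is kept in 64 of these, turned round in none and too close to call in 1; the class's count takes in this pair too.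

Turning to a further pair of the class, carry the gap over from electronic energy to free energy unchanged and allow 0.4 kcal/mol, which covers eight cases of ten; a single barrier is another matter: its median move, 14.5 kcal/mol, is at least twice the gap's, 0.2 kcal/mol; how true the harmonic treatment is lies outside these numbers.

Worked on this pair: a move of 0.8 kcal/mol, beyond the allowance of 0.4 kcal/mol; and the order stands: the lower barrier is the bromo member's in electronic energy and in free energy.

How often such an estimate holds was counted on some computed cases of the class; for further cases it may hold less often.

Outside that comparison, on the same geometries, the more reliable ωB97M-V/def2-TZVP gives electronic barriers of 14.2 kcal/mol for the bromo member and 21.2 kcal/mol for the ethyl member.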